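`O=c1o[cH:1][c:3](C(F)(F)F)[cH:8][cH:2]1.[CH:6]#[CH:9]>>O=C1O[C@@H:1]2[C:3](C(F)(F)F)=[CH:8][C@H:2]1[CH:6]=[CH:9]2`

`O=c1o[cH:1][c:3](C(F)(F)F)[cH:8][cH:2]1.CO[C:6]#[CH:9]>>CO[C:6]1=[CH:9][C@@H:1]2OC(=O)[C@H:2]1[CH:8]=[C:3]2C(F)(F)F`

The two reactions drawn here belong to one class: read from left to right, each is a Diels-Alder reaction of a 2-pyrone with an alkyne.

The single change between the two reactions sits on C6 of the alkyne: C6 carries a hydrogen atom in the hydrogen member and the oxygen of a methoxy group in the methoxy member. The alkyne of the hydrogen member is thus ethyne, that of the methoxy member methoxyethyne, and C9 carries a hydrogen atom in both. The other reactant is the same molecule in both reactions, an unsaturated lactone with a six-membered ring and a trifluoromethyl group on one ring carbon. Round the ring, the ring oxygen is joined to C1, C1 to C3, C3 to C8, C8 to C2, and C2 to the carbonyl carbon, which closes the ring at the oxygen. The trifluoromethyl group stands on C3, and the diene runs from C1 through C3 and C8 to C2. Two bonds form in each reaction, C2-C6 and C1-C9, and no bond breaks. The methoxy group of the methoxy member therefore stands directly on C6, an atom that gains one of these new bonds. C2-C8 and C3-C1 each drop to a single bond, C8-C3 rises to a double bond, and the triple bond C6-C9 becomes a double bond. Each product is a bridged bicyclic lactone with C1 and C2 as bridgeheads, linked by the ring oxygen and carbonyl carbon, by C3 and C8, and by C9 and C6.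

The two barriers have the same kind of zero: the separated molecules; every barrier below is computed at B3LYP-D3(BJ)/def2-SVP in the gas phase; a gap is called only where it is larger than 1.0 kcal/mol; each structure is optimised at B3LYP-D3(BJ)/def2-SVP, and the harmonic frequencies are computed on it at the same level; 298.15 K and 1 atm, ideal gas, are the conditions of the free energies; the free energy, unlike the electronic energy, counts that two separate molecules give up free motion to reach one saddle point.

In electronic energy the calculation gives 18.4 kcal/mol for the hydrogen member and 14.8 kcal/mol for the methoxy member; between the two lies a gap of 3.6 kcal/mol, the methoxy member being the lower.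

The hydrogen member comes to a barrier of 29.3 kcal/mol in free energy, the methoxy member to one of 27.2 kcal/mol: the methoxy member has the lower barrier, by 2.1 kcal/mol.

Between electronic energy and free energy the two barriers move by +10.9 kcal/mol (the hydrogen member) and +12.4 kcal/mol (the methoxy member); the gap, the methoxy member's barrier less the hydrogen member's, goes from -3.6 kcal/mol to -2.1 kcal/mol: a move of 1.5 kcal/mol.

Taking the counted pairs of the class together, 533 pairs of 315 reactions, by size, the median move is 13.3 kcal/mol for a barrier and 0.6 kcal/mol for a gap, and eight gaps of ten move by 1.9 kcal/mol or less; of the 344 pairs whose gap is called in electronic energy, the order in free energy is the same in 265, the reverse in 4 and too close to call in 75; this pair is one of those counted.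

As for a further pair of this class, the gap in electronic energy carries over to free energy as it is, within 1.9 kcal/mol in eight cases of ten; the barriers themselves move at least twice as far: 13.3 kcal/mol in the median against 0.6 kcal/mol; these numbers leave aside how near the harmonic treatment comes to the truth.

With 1.5 kcal/mol, the move of this pair's gap lies within the allowance of 1.9 kcal/mol; and the order stands: the lower barrier is the methoxy member's in electronic energy and in free energy.

How often such an estimate holds was counted on some computed cases of the class; for further cases it may hold less often.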